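`O=C/[CH:1]=[CH:5]/[CH2:3][SiH3:4]>>O=C[C@@H:1]([CH:5]=[CH2:3])[SiH3:4]`

`FC(F)(F)c1ccc(/[CH:1]=[CH:5]/[CH2:3][SiH3:4])cc1>>FC(F)(F)c1ccc([C@@H:1]([CH:5]=[CH2:3])[SiH3:4])cc1`

The pair shown is made of two reactions of a single class: from left to right as drawn, a 1,3-silyl shift of an allylsilane each time.

Both reactions have the same reacting chain. On the left-hand side, in the formyl member and the 4-(trifluoromethyl)phenyl member alike, the silyl group with Si4 stands on the methylene carbon C3, C3 is singly bonded to C5, and C5 is double-bonded to C1. On the right-hand side Si4 stands on C1, and C3 is the methylene end of a vinyl group. A new bond Si4-C1 forms and Si4-C3 breaks. C3-C5 rises to a double bond, and C5-C1 drops to a single bond. C1 is an alkene carbon on the left-hand side; on the right-hand side it is a saturated carbon, drawn as a stereocentre. The group on C1 is what differs between the members. In the formyl member it is a formyl group, with its carbonyl carbon bonded straight to C1. In the 4-(trifluoromethyl)phenyl member it is a benzene ring, bonded to C1 through one ring carbon, with the trifluoromethyl group further off, on the ring carbon opposite. On both sides of each reaction this group stands on C1, an atom whose bonds change.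

For both members the reaction energy is taken between the reactant and the product, each at its lowest located minimum, right-hand side less left-hand side; the reaction energies compared come from the single level B3LYP-D3(BJ)/def2-SVP, for the gas phase; which member has the lower, that is the more negative, reaction energy is said only for differences above 1.0 kcal/mol; structures are not part of the comparison: reactants and products are those of B3LYP-D3(BJ)/def2-SVP, and so are the harmonic frequencies; each free energy is that of ideal gases at 1 atm and 298.15 K.

In electronic energy the reaction energy of the formyl member is 5.6 kcal/mol and that of the 4-(trifluoromethyl)phenyl member 6.5 kcal/mol: a difference of 0.9 kcal/mol, too close to call.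

For the reaction energy in free energy the calculation returns 5.6 kcal/mol for the formyl member and 6.9 kcal/mol for the 4-(trifluoromethyl)phenyl member; the difference comes to 1.3 kcal/mol, and the lower value belongs to the formyl member.

The 4-(trifluoromethyl)phenyl member's reaction energy less the formyl member's equals the energy of an exchange on paper, in which the 4-(trifluoromethyl)phenyl member's reaction runs forwards and the formyl member's backwards.

The shifts from electronic energy to free energy are 0.0 kcal/mol (the formyl member) and +0.4 kcal/mol (the 4-(trifluoromethyl)phenyl member); that takes the difference from +0.9 kcal/mol to +1.3 kcal/mol: a change of 0.4 kcal/mol.

From 183 reactions of this class 241 pairs were formed and counted: 0.4 kcal/mol is the median size of a difference's change, 0.4 kcal/mol that of a reaction energy's shift; in eight pairs out of ten the change is 0.9 kcal/mol or less; for the 133 pairs that can be ranked in electronic energy, the ranking in free energy is the same in 111, reversed in none and too close to call in 22; this pair was itself counted.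

On a further pair from this class, the difference in electronic energy serves as the estimate in free energy, to within 0.9 kcal/mol eight times out of ten; the lower member stays the lower in 111 of 133 pairs that can be ranked; here the difference is no steadier than a single reaction energy, whose median shift is 0.4 kcal/mol against 0.4 kcal/mol; what is measured is the change of the kind of energy, not the error of the harmonic treatment.

This pair's own difference changes by 0.4 kcal/mol between the two settings, within the rule's 0.9 kcal/mol; the call is too close in electronic energy; in free energy the lower reaction energy belongs to the formyl member.

How often such an estimate holds was counted on some computed cases of the class; for further cases it may hold less often.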